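Question: how does the methyl group of `[CH3:9][O:8][c:2]1cc[nH][n:1]1` come to stand on the neighbouring ring nitrogen in `Cn1[nH]ccc1=O`, and what does that cost?

C9-N1 forms and C9-O8 breaks. In the reactant the methyl carbon C9 is bonded to O8, O8 is bonded to the ring carbon C2, and C2 is bonded to the ring nitrogen N1, which bears no substituent. In the product C9 is bonded to N1, and C2 carries O8 as a carbonyl oxygen. O8-C2 rises to a double bond in the drawn structures. The reacting atoms C9, O8, C2 and N1 form a ring of four atoms at the transition state. Three things are open. How long are the two bonds to C9 at the saddle point? Which of them has changed by the greater share? How high is the barrier, and how do the two sides compare?

The data set of Grambow, Pattanaik and Green gives the saddle point and the energies at B97-D3/def2-mSVP: electronic energies with zero-point energy in the gas phase, each side as the set optimised it. Ours, at B3LYP-D3(BJ)/def2-SVP on the set's geometries, are the bond orders (Wiberg, IAO basis), the IAO charges and any energy named at that level. The set checked that the motion of the imaginary mode fits the bonds that change, and it reports no path followed down from the saddle point.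

The optimised saddle point shows lengths of 2.19 Å for C9-N1 and 2.20 Å for C9-O8 at the transition state. For scale, the calculation has C9-O8 at 1.43 Å in the reactant and C9-N1 at 1.45 Å in the product. What holds C9 at such distances? The methyl carbon keeps a bond order of 0.42 for C9-N1 at the transition state and a bond order of 0.40 for C9-O8. On how far each has come: C9-N1 has made 42% of its change in bond order, and C9-O8 has made 59% of its change in bond order. On the two bonds to C9: at the transition state, C9-O8 is further along than C9-N1. On average the two forming and breaking bonds stand at 50% of their change in bond order at the transition state, and this is a central transition state.

Does O8 take up charge as its bond to C9 breaks? The computed charges show a charge of -0.33 e on O8 in the reactant and a charge of -0.49 e on O8 at the transition state.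

Now the energies. The methyl shift has a barrier above the reactant that comes to 56.1 kcal/mol. The comparison of the two sides comes out as a -4.9 kcal/mol reaction energy. The way back has a reverse barrier of 60.9 kcal/mol above the product.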